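The forecaster could see the drawn structures and which bonds change, and it could see no number from the calculation: no length, no charge, no energy. The step as drawn is `C[O:8][C:1][O:7]C.O=C1OCC[C:9]1=[CH2:4]>>C[O:8][C@:1]1([O:7]C)[CH2:4][C@:9]12CCOC2=O`. The step drawn here, read from left to right, is an addition of a singlet carbene to an alkene (cyclopropanation). Partner A is `C[O:8][C:1][O:7]C`, which bears C1, O7 and O8, and partner B is `[CH2:4]=[C:9]1CCOC1=O`, which bears C4 and C9.

What do the structures show? C1 is a divalent carbon carrying two methoxy groups. C4 is the methylene end of an exocyclic double bond, and C9 is the ring carbon at its other end, joined to the carbonyl carbon of the lactone. Two bonds form, C1-C4 and C1-C9, and a cyclopropane ring closes on C1, C4 and C9.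

Which end of the alkene should C1 reach for? The forecaster reasoned that the lone pairs of the two methoxy oxygens would flow into the empty orbital on C1 and make this carbene strongly nucleophilic. It reasoned that the carbonyl group would make the alkene electron-poor, with the largest lobe of the acceptor orbital on C4. The lone pair on C1 should therefore reach for C4, and bonding to C9 should lag.

What should the saddle point look like? The forecaster reasoned that so well matched a pair should climb easily out of the complex of the two partners. It expected an early transition state, with both forming bonds still far longer than in the product and C1-C4 clearly shorter than C1-C9.

How long are the forming bonds? The saddle point, with a single imaginary frequency of 289i cm-1, has a C1-C4 distance of 2.07 Å at the transition state. The forecast of 2.15 Å for C1-C4 came out 0.08 Å too long, which counts as a hit. For the closure onto C9, the optimised structure has a C1-C9 distance of 2.70 Å. The forecast of 2.75 Å for C1-C9 came out 0.05 Å too long, which counts as a hit. In the finished ring the calculation has a C1-C4 distance of 1.49 Å at the product end of the path and a C1-C9 distance of 1.52 Å.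

How far have the bonds come? For this question, the charges are IAO charges and the bond orders are of Wiberg's kind, in the IAO basis, at B3LYP-D3(BJ)/def2-SVP. The two new bonds show a C1-C4 bond order of 0.41 at the transition state and a C1-C9 bond order of 0.19. The alkene bond stands at a C4-C9 bond order of 1.49, and the two bonds from C1 to the methoxy oxygens stand at an O8-C1 bond order of 1.27 and a C1-O7 bond order of 1.26. C1-C4 has made 42% of its change in bond order, and C1-C9 has made 22% of its change in bond order. On average the two forming bonds stand at 32% of their change in bond order. The blind forecast that the transition state would be early holds: the saddle point is early. Along the path C1-C4 changes before C1-C9, and the path runs in two stages through a single transition state, with no minimum between them.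

What passes between the partners on the way up? The frontier orbitals of the separate partners offer two pairings. The gap from the HOMO of partner B to the LUMO of partner A at B3LYP-D3(BJ)/def2-SVP, 7.5 eV, is larger than the gap from the HOMO of partner A to the LUMO of partner B at B3LYP-D3(BJ)/def2-SVP, 4.5 eV. Partner A has given up 0.16 e of charge at the transition state, and partner B has taken up 0.16 e of charge at the transition state.

Now the energies. Unless something else is named, an energy here is an electronic energy at M06-2X/def2-TZVP on geometries from B3LYP-D3(BJ)/def2-SVP in the gas phase, and a barrier is counted from the complex of the two partners. Bending each partner into its saddle-point shape has a price. The electronic distortion energy of partner B at B3LYP-D3(BJ)/def2-SVP in the gas phase, 5.5 kcal/mol, is larger than that of partner A, 1.1 kcal/mol. Against that price stands an electronic interaction energy of -10.4 kcal/mol between the two distorted partners at the transition state at B3LYP-D3(BJ)/def2-SVP in the gas phase. Over the whole step, the calculation arrives at a reaction energy of -32.9 kcal/mol in electronic energy between the minima at the two ends of the path at M06-2X/def2-TZVP//B3LYP-D3(BJ)/def2-SVP in the gas phase.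

How high is the climb itself? On the geometries optimised at B3LYP-D3(BJ)/def2-SVP, the saddle point's and those of the minima on both sides, the barrier in electronic energy above the complex of the two partners in the gas phase comes to 7.6 kcal/mol at B3LYP-D3(BJ)/def2-SVP, 8.6 kcal/mol at B3LYP-D3(BJ)/def2-TZVP, 13.2 kcal/mol at ωB97M-V/def2-TZVP, 11.7 kcal/mol at ωB97X-D/def2-TZVP and 11.3 kcal/mol at M06-2X/def2-TZVP. The blind forecast of 7.0 kcal/mol for the barrier in electronic energy above the complex of the two partners at M06-2X/def2-TZVP//B3LYP-D3(BJ)/def2-SVP in the gas phase came out 4.3 kcal/mol too low.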